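The forecaster saw two drawn molecules, the product, the list of bonds that change, and the level and medium that were asked for. It saw no energy, no length and no bond order from the calculation.

What do the structures say by themselves? As to who is who, partner A is `[CH2:3]=[CH:1][C:7](=[CH2:2])OC(C)=O`, which bears C1, C2, C3 and C7, and partner B is `[CH2:5]=[CH:9]C=O`, which bears C5 and C9. In partner A the four carbons C2, C7, C1 and C3 stand in a row, with the acetoxy oxygen on C7. In partner B the formyl group sits on C9, and C5 is the methylene end. The product is a ring of six carbons. To reach it, C3-C9 forms and C2-C5 forms. As drawn, C1-C7 rises to a double bond, while C3-C1, C7-C2 and C9-C5 each drop to a single bond. At the saddle point the reacting atoms make a ring of six, in the exo arrangement, with the formyl group s-cis to the C9-C5 double bond.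

Which of the two new bonds would be shorter at the saddle point? The forecaster reasoned that the oxygen on C7 enriches partner A in electrons, and that the formyl group draws electrons out of the alkene of partner B. It thought that C2 should be the carbon of partner A richest in electrons, and that C5 should be the poorest of partner B. The forecaster concluded that the contact of C2 with C5 would be the strongest one, so that this bond should be the shorter. The bond between C3 and C9 was expected to stay longer. The forecaster judged the acetoxy group a weak donor, so that the difference between the two lengths should stay moderate.

How high should the barrier be? The forecaster expected an ordinary activated cycloaddition, with the entropic cost of joining two molecules counted into its free energy.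

Where on the path should the saddle point lie? The forecaster argued that the forming bonds would be long on average, and that the charge distribution of partner A would stay largely intact. From this it inferred that the saddle point should be early.

Now the geometry of the optimised saddle point. It has C3-C9 at 2.54 Å at the transition state. On this distance, the forecast of 2.48 Å for C3-C9 came out 0.06 Å too short, which counts as a hit.

The other new bond comes next: the same structure has C2-C5 at 2.06 Å. The forecast of 2.12 Å for C2-C5 came out 0.06 Å too long, which counts as a hit.

The climb needs a convention: unless something else is named, an energy here is a free energy (harmonic, 1 atm) at ωB97M-V/def2-TZVP on geometries from B3LYP-D3(BJ)/def2-SVP in the gas phase, and a barrier is counted from the separated molecules. The calculation arrives at a barrier in free energy (harmonic, 1 atm) above the separated molecules at ωB97M-V/def2-TZVP//B3LYP-D3(BJ)/def2-SVP in the gas phase that comes to 30.2 kcal/mol. For this height, the blind forecast of 24.5 kcal/mol for the barrier in free energy (harmonic, 1 atm) above the separated molecules at ωB97M-V/def2-TZVP//B3LYP-D3(BJ)/def2-SVP in the gas phase came out 5.7 kcal/mol too low.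

How far have the bonds come at that point? A word on the measures: the bond orders are of Wiberg's kind, in the IAO basis and the charges are IAO charges, at B3LYP-D3(BJ)/def2-SVP. In these terms C3-C9 has made 24% of its change in bond order at the transition state, and C2-C5 has made 46% of its change in bond order. Over the pair, on average the two forming bonds stand at 35% of their change in bond order. As for the place of the saddle point on the path, the blind forecast that the transition state would be early holds: the saddle point is early.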